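In `C[C:3](=O)[OH:5].N[CH:8](N)O>>C[C:3](=O)[C:8](N)(N)O.[OH2:5]` the bonds to be made are C8-C3 and H8-O5, and the bonds to be broken are C8-H8 and C3-O5. In this step a carbon-carbon bond forms, a hydrogen-oxygen bond forms, a carbon-hydrogen bond breaks and a carbon-oxygen bond breaks; the steps of its class, steps that start from two molecules, taken from a public data set and computed anew, all share this pattern of bonds between the same elements. Of a structure only the changing bonds, and which of them have an atom in common, decide on membership; 10 non-hydrogen atoms is the largest member's size. Acetic acid, `C[C:3](=O)[OH:5]`, has C3 as its carboxyl carbon, which bears a methyl group, a doubly bonded oxygen and the hydroxyl oxygen O5, and O5 carries one hydrogen of its own. Diaminomethanol, `N[CH:8](N)O`, has a single carbon, C8, which bears two amino groups, a hydroxyl group and the hydrogen H8. Neither reactant carries a formal charge, and neither contains a ring. At the saddle point the reacting atoms C3, O5, H8 and C8 form a ring of four atoms. The ketone `C[C:3](=O)[C:8](N)(N)O` contains the new bond C8-C3: C3 now bears the methyl group, the doubly bonded oxygen and C8, while C8 bears two amino groups, the hydroxyl group and C3, and the three carbons form a chain. The second product is water, `[OH2:5]`, whose oxygen O5 holds the former H8 and its original hydrogen. Geometries from B3LYP-D3(BJ)/def2-SVP; on them electronic energies in the gas phase, barriers from the separated molecules. Between B3LYP/def2-SVP and B3LYP-D3(BJ)/def2-SVP this step's barrier moves by -6.1 kcal/mol: from 79.5 kcal/mol to 73.4 kcal/mol. Its class, 72 steps computed alike, has a median of -5.5 kcal/mol for that change, with eight of ten from -7.0 kcal/mol to -4.1 kcal/mol: this step lies inside that span. For a next step computed alike expect the barrier at B3LYP-D3(BJ)/def2-SVP within 1.5 kcal/mol of its barrier at B3LYP/def2-SVP plus the class's median: of the steps counted, eight of ten or more bear that out. This step itself: 79.5 kcal/mol at B3LYP/def2-SVP against 73.4 kcal/mol at B3LYP-D3(BJ)/def2-SVP, 6.1 kcal/mol apart; with the median added 74.0 kcal/mol, 0.6 kcal/mol apart: within the allowance. This step is itself among the 72 steps counted.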